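Start with what sits on the reacting atoms in the drawing: `CC[C:2]1=[CH:9][CH:6]=[CH:4]C1.O=C[CH:1]=[CH2:7]>>CC[C@:2]12C[C@H:4]([CH:6]=[CH:9]1)[C@@H:1](C=O)[CH2:7]2`. The step drawn here, read from left to right, is a Diels-Alder reaction.

The diene `CC[C:2]1=[CH:9][CH:6]=[CH:4]C1` is a ring of five carbons with an ethyl group on C2. C2 is doubly bonded to C9, C9 is singly bonded to C6, and C6 is doubly bonded to C4. The one ring atom without a label is a methylene carbon, and it links C4 back to C2. Of the diene ends, C2 carries the ethyl group and no hydrogen, while C4 carries one hydrogen. The inner carbons C9 and C6 carry one hydrogen each. The partner `[CH2:7]=[CH:1]C=O` is acrolein: C1 carries one hydrogen and the formyl group, and C7 is a methylene end with two hydrogens.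

Two bonds form. C2-C7 joins the ethyl-bearing diene end to the methylene end, and C4-C1 joins the other diene end to the formyl-bearing carbon. C2-C9 drops to a single bond, C6-C4 drops to a single bond, and C7-C1 drops to a single bond, while C9-C6 rises to a double bond. In the calculation the transition state is exo, with acrolein's carbonyl group s-cis to the reacting C7-C1 double bond, and the reacting atoms form a ring of six atoms there.

The product `CC[C@@:2]12[CH:9]=[CH:6][C@@H:4](C1)[C@@H:1](C=O)[CH2:7]2` is bicyclic: the unlabelled methylene now bridges C2 and C4. C2 is a quaternary carbon bearing the ethyl group, C1 carries the formyl group beside C4, and C2, C4 and C1 are all stereocentres.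

Gas phase, electronic energies, barriers from the separated molecules; the geometries come from B3LYP-D3(BJ)/def2-SVP. Between B3LYP-D3(BJ)/def2-SVP and B3LYP-D3(BJ)/def2-TZVP this step's barrier moves by +4.3 kcal/mol: from 6.4 kcal/mol to 10.7 kcal/mol. The 3,831 steps of its class computed alike show +4.1 kcal/mol in the median for that change, eight of ten between +3.3 kcal/mol and +5.1 kcal/mol: this step lies inside that span. Add the class's median to a barrier at B3LYP-D3(BJ)/def2-SVP: in eight of ten or more of these steps the sum lay within 1.0 kcal/mol of the barrier at B3LYP-D3(BJ)/def2-TZVP; on a next step of the class allow for as much. Held against this step: the sum, 10.5 kcal/mol, lies 0.2 kcal/mol from the barrier at B3LYP-D3(BJ)/def2-TZVP, 10.7 kcal/mol: inside the allowance.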